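`C[S:2]Cc1ccc(F)cc1.C[CH2:5][Cl:9]`

As drawn, the sulfur S2 carries a methyl group and a benzyl group whose ring has a fluorine para to the benzylic carbon. The carbon C5 of ethyl chloride carries a methyl group and the chlorine Cl9. The reaction on the page is `C[S:2]Cc1ccc(F)cc1.C[CH2:5][Cl:9]>>C[S@+:2](Cc1ccc(F)cc1)[CH2:5]C.[Cl-:9]`. The step drawn here, read from left to right, is a bimolecular alkylation of a sulfide by an alkyl halide to a sulfonium salt. S2-C5 forms and C5-Cl9 breaks. The sulfur ends up with three carbon groups and a positive charge, and the chlorine leaves as chloride.

From the structures alone one would expect S2 to reach C5 from the side opposite Cl9. The forecaster pictured both bonds changing in concert through one arrangement at C5. The forecaster expected no intermediate and no shelf on the way from the complex to the ion pair. The forecaster reasoned that ions made from neutral molecules would push the transition state past the midpoint. The forecaster concluded that the transition state should be late rather than central. The forecaster judged the barrier from three features: a moderate sulfur nucleophile, a primary carbon with a methyl beside it, and chloride as a fair leaving group. Both the methyl and the chloride should push the barrier up.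

Now to the calculation: energies are given in electronic energy at B3LYP-D3(BJ)/ma-def2-SVP (with p functions on hydrogen) in a conductor-like polarizable continuum model of acetonitrile, unless something else is named, and a barrier is counted from the complex of the two partners; the geometries were optimised in that medium too. Bond orders are Wiberg bond orders in the IAO basis.

Start with the distances from C5 to S2 and to Cl9. At 25% of the stretch of the path in which the bonds change the electronic energy at B3LYP-D3(BJ)/ma-def2-SVP (with p functions on hydrogen) in a conductor-like polarizable continuum model of acetonitrile is 14.7 kcal/mol above the complex of the two partners, with S2-C5 at 2.74 Å (bond order 0.15), C5-Cl9 at 2.20 Å (0.67).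

Where does the transition state lie? The transition state lies at 49% of the stretch of the path in which the bonds change. The blind forecast that the transition state would be late does not hold: judged by how far the bond changes have come, the transition state is central.

How high is the climb? The calculation gives an 18.6 kcal/mol barrier in electronic energy above the complex of the two partners at B3LYP-D3(BJ)/ma-def2-SVP (with p functions on hydrogen) in a conductor-like polarizable continuum model of acetonitrile. Right beside it stands a 27.1 kcal/mol barrier in electronic energy above the complex of the two partners at ωB97M-V/def2-TZVP//B3LYP-D3(BJ)/ma-def2-SVP (with p functions on hydrogen) in a conductor-like polarizable continuum model of acetonitrile. The blind forecast of 27.0 kcal/mol for the barrier in electronic energy above the complex of the two partners at B3LYP-D3(BJ)/ma-def2-SVP (with p functions on hydrogen) in a conductor-like polarizable continuum model of acetonitrile lies 8.4 kcal/mol over the calculated value.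

Then read S2-C5 and C5-Cl9 again. At 50% of the stretch of the path in which the bonds change the electronic energy at B3LYP-D3(BJ)/ma-def2-SVP (with p functions on hydrogen) in a conductor-like polarizable continuum model of acetonitrile is 18.6 kcal/mol above the complex of the two partners, with S2-C5 at 2.49 Å (bond order 0.41), C5-Cl9 at 2.46 Å (0.37). At 50% of that stretch the path is not yet at its end: the energy there lies 25.0 kcal/mol above the minimum at the product end of the path. The path as a whole carries a reaction energy of -6.4 kcal/mol in electronic energy between the minima at the two ends of the path at B3LYP-D3(BJ)/ma-def2-SVP (with p functions on hydrogen) in a conductor-like polarizable continuum model of acetonitrile.

What shape does the path have? The blind forecast that the path would run in one stage holds: the path runs in one stage. As for the sequence of the two bonds, the forecast that the two bonds would change together along the path has the numbers leaning against it: the bond orders put the breaking of C5-Cl9 ahead of the forming of S2-C5, though the lead is not wide enough on every measure for a firm call.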